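`COC(=O)[C:2]1=[CH:11][C@H:7]2[CH2:9][CH2:3][C@@H:10]1[C:6](C#N)=[C:1]2C#N`

The bonds to make and break sit in this reaction, and C7-C9 and C10-C3 are the two to look for: `COC(=O)[C:2]1=[CH:11][C@H:7]2[CH2:9][CH2:3][C@@H:10]1[C:6](C#N)=[C:1]2C#N>>COC(=O)[c:2]1[cH:11][cH:7][c:1](C#N)[c:6](C#N)[cH:10]1.[CH2:9]=[CH2:3]`. As drawn, from left to right, this step is a retro-Diels-Alder loss of an alkene from a bicyclooctadiene to an arene. The reactant is a methyl ester built on two ring-junction carbons, C7 and C10, each carrying one hydrogen. Three two-carbon bridges link these junctions: the alkene C11-C2, the alkene C6-C1 and the saturated C3-C9. On the first bridge, C2 carries the ester group and C11 one hydrogen. On the second, C1 and C6 each carry a cyano group. On the third, C9 and C3 are methylene carbons. C10 stands between the ester-bearing C2 and the cyano-bearing C6, while C7 stands between C11 and the cyano-bearing C1. C7-C9 and C10-C3 both break, and no bond forms between atoms that were apart. C3-C9 rises to a double bond, and these two methylene carbons leave as ethene. The other six ring carbons, C2, C11, C7, C1, C6 and C10, make up the arene, a benzene ring with the ester group and two cyano groups on its carbons. C7-C11, C7-C1, C2-C10 and C10-C6, drawn single in the reactant, gain double-bond character. C11-C2 and C6-C1, drawn double in the reactant, become ring bonds of the arene. As its zero a barrier has the reactant at its lowest located minimum; nothing was optimised in a solvent model: the gas-phase geometries are kept, and the energy in such a model is computed on them as they are; the level is B3LYP-D3(BJ)/def2-SVP throughout, and the kind of energy is electronic. From the gas phase to a conductor-like polarizable continuum model of toluene this step's barrier goes from 30.4 kcal/mol to 30.0 kcal/mol: the change of medium shifts the barrier by -0.4 kcal/mol. Looking at all 158 counted steps of this class, the median shift of the barrier is -0.4 kcal/mol; eight of ten lie between -0.6 kcal/mol and -0.1 kcal/mol; this step, itself counted, lies within that span. When a further step of the class is taken up, the barrier in the conductor-like model of toluene is estimated as the one in the gas phase less 0.4 kcal/mol; that estimate has a margin of 0.3 kcal/mol (so far does the span reach from its median); such a margin leaves the continuum model's own error aside; the margin of this class is larger than half of its median shift (0.3 kcal/mol against 0.4 kcal/mol): in eight of ten counted steps the barrier shifts the same way, by -0.6 kcal/mol at one end and -0.1 kcal/mol at the other. For the step at hand, 30.4 kcal/mol less 0.4 kcal/mol gives 30.0 kcal/mol, the very value computed in the conductor-like model of toluene, to the tenth; had nothing been taken off, 0.4 kcal/mol would lie between the two.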